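`CCS/[CH:9]=[CH:3]/[CH:2]=[CH2:8].C[N:4]=[O:5]`

An ethylsulfanyl group sits on C9 of the diene `CCS/[CH:9]=[CH:3]/[CH:2]=[CH2:8]`, and a methyl group sits on N4 of nitrosomethane, `C[N:4]=[O:5]`. At the other end of the diene, C8 is a methylene end; O5 carries no further group. The product side holds one molecule, `CCS[C@@H:9]1[CH:3]=[CH:2][CH2:8][O:5][N:4]1C`.

As drawn, from left to right, this step is a hetero-Diels-Alder reaction of a diene with a heterodienophile.

Which bonds are new on the product side? C9-N4 is a new bond, and C8-O5 is a new bond. They join the two molecules of the left side into a six-membered ring of C9, C3, C2, C8, O5 and N4.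

What has become of the double bonds? C9-C3 drops to a single bond, and C2-C8 drops to a single bond. C3-C2 rises to a double bond, the one double bond of the ring. N4-O5 drops to a single bond.

What stands at the atoms of the new ring? C9 now bears sulfur, nitrogen, C3 and one hydrogen, and the product is drawn with a defined configuration there. N4 now has three single bonds, to the methyl group, C9 and O5.

All energies are electronic energies in the gas phase; the geometries come from B3LYP-D3(BJ)/def2-SVP and stay the same at both levels; by reaction energy is meant the difference between the separate, relaxed molecules of the two sides.

At B3LYP/def2-SVP this step's reaction energy is -28.7 kcal/mol; at B3LYP-D3(BJ)/def2-SVP it is -37.1 kcal/mol: a shift of -8.4 kcal/mol.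

Over 648 counted steps of this class, the median shift is -6.7 kcal/mol and eight of ten fall between -8.3 kcal/mol and -5.1 kcal/mol; among those counted, this step lies under that span.

With a further step of this class in hand, its reaction energy at B3LYP/def2-SVP less 6.7 kcal/mol stands for the one at B3LYP-D3(BJ)/def2-SVP, allowing 1.6 kcal/mol, as far as that span reaches from the median; the margin is on the shift between the two levels alone, not on how accurate either level is.

Worked on this step, -28.7 kcal/mol less 6.7 kcal/mol makes -35.4 kcal/mol, where B3LYP-D3(BJ)/def2-SVP gives -37.1 kcal/mol; the difference, 1.7 kcal/mol, is outside the margin.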